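Question: in the step `Cl[C:1]#[N+:8][O-:5].COC(=O)[C:3]1=[CH:4]C(=O)C=CC1=O>>COC(=O)[C@@:3]12C(=O)C=CC(=O)[C@@H:4]1[O:5][N:8]=[C:1]2Cl`, which bonds change between the labelled atoms, and how high is the barrier of that step?

In `Cl[C:1]#[N+:8][O-:5]`, a chlorine atom sits on C1, and C1 is joined by a triple bond to N8. N8 bears a formal positive charge, and O5, bonded to N8, bears a formal negative charge. In `COC(=O)[C:3]1=[CH:4]C(=O)C=CC1=O`, a six-membered ring holds two ketone carbonyl groups and two carbon-carbon double bonds. C3 and C4 are the two carbons of one of these double bonds. C3 carries the methyl ester group and is bonded to one ring carbonyl carbon. C4 carries one hydrogen and is bonded to the other ring carbonyl carbon. The other ring double bond carries two hydrogens and is drawn unchanged in the product.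

The step drawn here, read from left to right, is a 1,3-dipolar cycloaddition of a nitrile oxide to an alkene.

The alkene here is the C3-C4 double bond, and the nitrile oxide reacts through C1 and O5. C1-C3 forms between the chlorine-bearing carbon and the ester-bearing ring carbon. O5-C4 forms between the oxygen and the ring carbon that carries hydrogen. C3-C4 drops to a single bond, and C1-N8 drops to a double bond. The formal charges on N8 and O5 are gone in the product as drawn.

The product `COC(=O)[C@@:3]12C(=O)C=CC(=O)[C@@H:4]1[O:5][N:8]=[C:1]2Cl` has a new five-membered ring, fused to the six-membered ring of the quinone. C1 keeps its chlorine, C3 now bears four carbon neighbours, one of them the ester carbon, and C4 bears its hydrogen and O5.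

Electronic energies in the gas phase, barriers from the complex of the two partners; both levels on geometries from B3LYP-D3(BJ)/def2-SVP. The two molecules first bind to a complex that lies 9.5 kcal/mol below them at B3LYP-D3(BJ)/def2-SVP; from the separated molecules the saddle point stands at 0.1 kcal/mol: the barriers here count from the complex, where the climb starts. Keep basis-set superposition in mind: with a double-zeta basis, partners that sit close use each other's basis functions, so the complex and the saddle point both come out a few kcal/mol too low relative to the separated molecules. The barrier of this step: 9.6 kcal/mol at B3LYP-D3(BJ)/def2-SVP; 10.8 kcal/mol at B3LYP-D3(BJ)/def2-TZVP; the move, +1.2 kcal/mol. Eight of ten of the 1,474 steps of its class computed alike show a move between +0.1 kcal/mol and +1.2 kcal/mol, with a median of +0.7 kcal/mol: this step lies at the upper edge of that span. For a next step of this class computed alike: add the class's median to the barrier at B3LYP-D3(BJ)/def2-SVP and allow for 0.6 kcal/mol: in eight of ten or more of these steps the sum lay that near the barrier at B3LYP-D3(BJ)/def2-TZVP. On this step itself 9.6 kcal/mol with the median added gives 10.3 kcal/mol, 0.5 kcal/mol from the 10.8 kcal/mol at B3LYP-D3(BJ)/def2-TZVP: within that allowance; with nothing added the two barriers lie 1.2 kcal/mol apart; this step is one of the 1,474 steps counted.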